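On the nitrile oxide `CC(=O)[C:5]#[N+:9][O-:3]` an acetyl group sits directly on the carbon end of the dipole, C5. That carbon is triply bonded to N9, which carries the positive charge, and N9 holds O3, which carries the negative charge. The partner is `c1cncc([C:7]#[CH:8])c1`, a terminal alkyne on a pyridine ring. Its inner alkyne carbon, C7, is attached to a ring carbon one atom removed from the ring nitrogen, and its outer alkyne carbon, C8, carries a hydrogen. The two molecules join end to end: the new bond C5-C7 forms at the substituted alkyne carbon, and the new bond O3-C8 forms at the terminal one. No bond breaks as drawn; the triple bonds C5-N9 and C7-C8 both end up as bonds of the new ring. The product is `CC(=O)[c:5]1[n:9][o:3][cH:8][c:7]1-c1cccnc1`, an isoxazole whose five-membered ring runs through C5, N9, O3, C8 and C7, with the acetyl group on C5, the pyridine ring on C7 and a hydrogen on C8.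

Of this reaction's class 47 reactions are computed by us and summarised on a card (the numbers of one class's reactions, counted together); each is, as drawn, a 1,3-dipolar cycloaddition of a nitrile oxide to an alkyne; without exception they pair a nitrile oxide with a terminal alkyne; where a reaction has more than one path, the card counts the one that bonds the substituted carbon of the alkyne to the carbon end of the dipole. A barrier counts from the separated molecules; all energies are electronic, at ωB97M-V/def2-TZVP//B3LYP-D3(BJ)/def2-SVP in the gas phase. The card's barriers have a median of 14.2 kcal/mol; eight of ten lie between 10.7 kcal/mol and 16.7 kcal/mol. Estimating each member by the median of all the others gives a mean absolute error of 1.9 kcal/mol, and 66% of the members come out within two kcal/mol. The card's estimate for this reaction, made without it, comes to 14.2 kcal/mol. Computed, this reaction's barrier comes to 14.7 kcal/mol. This reaction's barrier falls inside the span of eight of ten of the card's barriers. By 0.5 kcal/mol the estimate is too low: a miss smaller than the card's mean error, 1.9 kcal/mol. At the saddle point, eight of ten of the card's reactions show C5-C7 at 2.20 Å to 2.29 Å; estimate 2.25 Å, calculation 2.24 Å; eight of ten of the card's reactions show O3-C8 at 2.26 Å to 2.39 Å; estimate 2.33 Å, calculation 2.29 Å.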